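`CC(=O)/[CH:7]=[N+:2](\C)[CH2-:4].CC(=O)[C:5](C)=[CH2:3]`

Start with the bonds. You have to make two, C7-C3 and C4-C5, and you have to break none. C3-C5 drops to a single bond, and so does C7-N2. Write the reaction out with its labels: `CC(=O)/[CH:7]=[N+:2](\C)[CH2-:4].CC(=O)[C:5](C)=[CH2:3]>>CC(=O)[C@@H:7]1[N:2](C)[CH2:4][C@:5](C)(C(C)=O)[CH2:3]1`. As drawn, from left to right, this step is a 1,3-dipolar cycloaddition of an azomethine ylide to an alkene.

Take the partner on the left, `CC(=O)/[CH:7]=[N+:2](\C)[CH2-:4]`. Read along it. C7 carries an acetyl group and one hydrogen, and it is double-bonded to N2. N2 holds the positive charge and a methyl group. A single bond joins N2 to C4, a methylene end that holds the negative charge. Now take the partner on the right, `CC(=O)[C:5](C)=[CH2:3]`. Here C3 is a methylene end, double-bonded to C5, and C5 carries a methyl group and an acetyl group. Notice that C3 and C4 are the two methylene ends, and that C7 and C5 are the two atoms with an acetyl group. The labels tell you who meets whom: C7 goes to C3, and C4 goes to C5. The two partners are then linked at both ends, and the atoms C7, N2, C4, C5 and C3 close a ring. You can see it in the product, `CC(=O)[C@H:7]1[CH2:3][C@@:5](C)(C(C)=O)[CH2:4][N:2]1C`. Its ring has five members, one of them a nitrogen. In that ring C5 is bonded to four carbons, and C7 still has its acetyl group and its hydrogen.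

For the numbers that come, keep this in mind: what follows is electronic energy at B3LYP-D3(BJ)/def2-SVP in the gas phase, with each barrier counted from the complex of the two partners, wherever nothing else is named. The charges are IAO charges and the bond orders are of Wiberg's kind, in the IAO basis.

Now walk the path from the reactant end. Look at C7 and C3, then at C4 and C5: at 25% of the stretch of the path in which the bonds change, the electronic energy at B3LYP-D3(BJ)/def2-SVP in the gas phase is 3.0 kcal/mol above the complex of the two partners, with C7-C3 at 2.32 Å (bond order 0.28), C4-C5 at 2.57 Å (0.16). Where does the transition state lie? The transition state is reached at 33% of the stretch of the path in which the bonds change. How high does it stand? In the calculation the climb comes out as a 3.2 kcal/mol barrier in electronic energy above the complex of the two partners at B3LYP-D3(BJ)/def2-SVP in the gas phase. Beside it you have a 4.0 kcal/mol barrier in electronic energy above the complex of the two partners at ωB97M-V/def2-TZVP//B3LYP-D3(BJ)/def2-SVP in the gas phase. How far have the two forming bonds come there? At the transition state the two forming bonds stand, on average, at 26% of their change in bond order; under 40% counts as early and over 60% as late, so it is early; the per cent of the stretch measures something else, the place on the way. The path runs in one stage.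

Past the transition state, stay with C7-C3 and C4-C5: at 96% of the stretch of the path in which the bonds change, the electronic energy at B3LYP-D3(BJ)/def2-SVP in the gas phase is 27.6 kcal/mol below the complex of the two partners, with C7-C3 at 1.59 Å (bond order 0.94), C4-C5 at 1.74 Å (0.83). At 96% of that stretch the path is not yet at its end: the energy there lies 7.9 kcal/mol above the minimum at the product end of the path. For the whole step the calculation finds a reaction energy that comes to -35.5 kcal/mol in electronic energy between the minima at the two ends of the path at B3LYP-D3(BJ)/def2-SVP in the gas phase. This step's reaction energy is better taken from ωB97M-V/def2-TZVP, which on the same geometries gives -46.8 kcal/mol.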